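`COC(=O)[C:6](C#N)=[N+:1]=[N-:7].CCN(C)[C:9]#[N:4]`

Start with the ring of five atoms in which the bonds change, C6, N1, N7, N4 and C9, and read it off the reaction as drawn: `COC(=O)[C:6](C#N)=[N+:1]=[N-:7].CCN(C)[C:9]#[N:4]>>CCN(C)[C:9]1=[N:4][N:7]=[N:1][C@@:6]1(C#N)C(=O)OC`. The step drawn here, read from left to right, is a 1,3-dipolar cycloaddition of a diazo compound to a cyano group. Now you need to know who brings what: partner A is `COC(=O)[C:6](C#N)=[N+:1]=[N-:7]`, which bears N1, C6 and N7, and partner B is `CCN(C)[C:9]#[N:4]`, which bears N4 and C9.

What has to happen on paper? Two bonds have to form, C6-C9 and N7-N4. C6-N1, drawn double, drops to a single bond. C9-N4 is drawn triple in partner B and double in the product. Now look at the neighbours. C6 carries the ester group and the cyano group, and C9 carries a nitrogen with an ethyl and a methyl group. So here are your open questions. Does one new bond run ahead of the other? Where on the path does the transition state lie? How high is the barrier?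

How long are the new bonds at the transition state? You find 2.13 Å for C6-C9 and 1.97 Å for N7-N4 at the transition state. For comparison, the finished ring has C6-C9 measuring 1.53 Å at the product end of the path and N7-N4 measuring 1.38 Å.

How far has each bond come? A word on the yardstick: bond orders are Wiberg bond orders in the IAO basis, at B3LYP-D3(BJ)/def2-SVP. In the calculation, C6-C9 stands at 39% of its change in bond order at the transition state, and N7-N4 stands at 38% of its change in bond order. C6-C9 and N7-N4 are about equally far along at the transition state. And along the whole path? Along the path C6-C9 and N7-N4 change together. The bonds already drawn in the partners show C6-N1 with a bond order of 1.08 at the transition state, C9-N4 with a bond order of 2.24 and N1-N7 with a bond order of 2.31.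

So where are you on the path? The transition state is early, and the path has a single stage.

Which pair of frontier orbitals lies closer? Here the gap from the HOMO of partner A to the LUMO of partner B at B3LYP-D3(BJ)/def2-SVP, 8.4 eV, is larger than the gap from the HOMO of partner B to the LUMO of partner A at B3LYP-D3(BJ)/def2-SVP, 3.6 eV.

Now the energy, and first the convention: unless something else is named, barriers are counted from the complex of the two partners and given in electronic energy, in the gas phase, at ωB97M-V/def2-TZVP//B3LYP-D3(BJ)/def2-SVP. How high is the climb? The calculation gives a 35.9 kcal/mol barrier in electronic energy above the complex of the two partners at ωB97M-V/def2-TZVP//B3LYP-D3(BJ)/def2-SVP in the gas phase.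

What does it cost to bend each partner into shape? You can read that straight from the two distortion energies: the electronic distortion energy of partner B at B3LYP-D3(BJ)/def2-SVP in the gas phase, 15.7 kcal/mol, is smaller than that of partner A, 30.5 kcal/mol.

And where does the step end? The path finishes with a reaction energy of -5.0 kcal/mol in electronic energy between the minima at the two ends of the path at ωB97M-V/def2-TZVP//B3LYP-D3(BJ)/def2-SVP in the gas phase.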